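A: The ring in `C[n:4]1[n:9][n:2][c:5](-c2ccccc2Br)[n:3]1` has five atoms, four nitrogens and one carbon. N4 carries a methyl group. C5 carries a phenyl ring with a bromine on the carbon next to the point of attachment.

B: So the two substituted ring atoms are N4 and C5, with N3 between them. On the other side of the ring, N9 is bonded to N4, N2 is bonded to C5, and N9 and N2 are bonded to each other.

A: Written out with labels, the step is `C[n:4]1[n:9][n:2][c:5](-c2ccccc2Br)[n:3]1>>C[N-:4][N+:3]#[C:5]c1ccccc1Br.[N:9]#[N:2]`.

B: As drawn, from left to right, this step is a loss of dinitrogen from a 2,5-disubstituted tetrazole to a nitrile imine.

A: Two bonds break, C5-N2 and N4-N9, and each has one end on a substituted ring atom. N9 and N2 leave as a separate molecule, drawn with a triple bond between them.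

B: The remaining atoms stay in one chain. N3 stays bonded to N4 and C5, the methyl group stays on N4, and the bromophenyl group stays on C5.

A: On the right, C5 is drawn with a triple bond to N3. N4 bears a formal negative charge and N3 a formal positive charge.

B: How do we count energies and bonds along the path?

A: Barriers are counted from the minimum at the reactant end of the path; unless something else is named they are given in electronic energy, in the gas phase, at B3LYP-D3(BJ)/def2-SVP. For the bonds, by bond order is meant the Wiberg bond order in the IAO basis, by charge the IAO charge. The path runs in one stage.

B: Where do C5-N2 and N4-N9 stand at the opening of the stretch in which they change?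

A: 1% into the stretch of the path in which the bonds change, the electronic energy at B3LYP-D3(BJ)/def2-SVP in the gas phase stands at 7.8 kcal/mol above the minimum at the reactant end of the path; C5-N2 is 1.38 Å long (bond order 1.27), N4-N9 is 1.41 Å long (1.19).

B: Where does the transition state lie?

A: The transition state comes at 53% of the stretch of the path in which the bonds change. Judged by how far the bond changes have come, the transition state is late.

B: How high is the barrier there?

A: The climb comes out as a barrier of 41.6 kcal/mol in electronic energy above the minimum at the reactant end of the path at B3LYP-D3(BJ)/def2-SVP in the gas phase. Right beside it stands a barrier of 49.7 kcal/mol in electronic energy above the minimum at the reactant end of the path at ωB97M-V/def2-TZVP//B3LYP-D3(BJ)/def2-SVP in the gas phase.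

B: Which lengths and bond orders do C5-N2 and N4-N9 reach on the far side of the transition state?

A: 75% into the stretch of the path in which the bonds change, the electronic energy at B3LYP-D3(BJ)/def2-SVP in the gas phase stands at 35.8 kcal/mol above the minimum at the reactant end of the path; C5-N2 is 2.15 Å long (bond order 0.20), N4-N9 is 2.32 Å long (0.16). The point at 75% of that stretch is not the path's end: its energy stands 14.7 kcal/mol above the minimum at the product end of the path. Across the whole step the calculation gives a reaction energy in electronic energy between the minima at the two ends of the path at B3LYP-D3(BJ)/def2-SVP in the gas phase that comes to 21.1 kcal/mol.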